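`c1ccc(/[C:4]([CH:2]=[CH2:6])=[CH:3]/[CH:1]=[CH:8]\[CH3:9])cc1>>c1ccc([C:4](=[CH:2]/[CH3:6])/[CH:3]=[CH:1]\[CH:8]=[CH2:9])cc1`

`C/[C:4]([CH:2]=[CH2:6])=[CH:3]/[CH:1]=[CH:8]\[CH3:9]>>C[C:4](=[CH:2]/[CH3:6])/[CH:3]=[CH:1]\[CH:8]=[CH2:9]`

One class holds both reactions shown: taken from left to right as drawn, either one is a [1,7]-sigmatropic hydrogen shift.

One change separates the two structures: the group on C4, a phenyl group in the phenyl member and a methyl group in the methyl member. Everything else in these notes goes for both members at once. Left-hand side: an open carbon chain. C6 is a methylene end attached to C2, and C2 is attached to C4. From C4 the chain runs on through C3, C1 and C8 to C9, a carbon with three hydrogens, one of them H9. Right-hand side: the same carbon skeleton with its two ends swapped. C9 is now the methylene end, and C6 is the carbon with three hydrogens, the former H9 among them. Bond by bond: H9-C6 is a new bond and H9-C9 is lost. C9-C8, C1-C3 and C4-C2 each rise to a double bond. C8-C1, C3-C4 and C2-C6 each drop to a single bond. Now the group's place. On each side it sits on C4, itself an atom whose bonds change. C4 stands two bonds from C6 and four bonds from C9, the two carbons that trade H9.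

The four numbers rest on the structures optimised at B3LYP-D3(BJ)/def2-SVP; only the level changes; the reaction energies stay electronic and in the gas phase; both reaction energies are defined alike: the difference between the reactant and the product, each at its lowest located minimum, with the left-hand side subtracted; a difference of 1.0 kcal/mol or less is too close to call; above that, the lower reaction energy is the more negative or less positive one.

At B3LYP-D3(BJ)/def2-SVP the reaction energy of the phenyl member is 1.5 kcal/mol and that of the methyl member 3.1 kcal/mol: a difference of 1.6 kcal/mol, and the phenyl member lies lower.

Taken at ωB97M-V/def2-TZVP, the reaction energy is 1.0 kcal/mol in the phenyl member's case and 3.4 kcal/mol in the methyl member's; the two differ by 2.4 kcal/mol, with the phenyl member the lower.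

The difference, the methyl member's reaction energy less the phenyl member's, is itself a reaction energy: that of a formal exchange, the methyl member's reaction run forwards and the phenyl member's run backwards.

The step from B3LYP-D3(BJ)/def2-SVP to ωB97M-V/def2-TZVP changes the reaction energy of the phenyl member by -0.5 kcal/mol and that of the methyl member by +0.3 kcal/mol; with its sign, the difference is +1.6 kcal/mol before and +2.4 kcal/mol after the change, 0.8 kcal/mol apart.

In this class, where 164 pairs of 66 reactions are counted, a pair's difference changes by a median of 1.2 kcal/mol, against 0.7 kcal/mol for a reaction energy alone, both as sizes; in eight pairs out of ten the change is 2.3 kcal/mol or less; for the 96 pairs that can be ranked at B3LYP-D3(BJ)/def2-SVP, the ranking at ωB97M-V/def2-TZVP is the same in 80, reversed in none and too close to call in 16; this pair is part of that count.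

In the case of one more pair from this class, the difference at ωB97M-V/def2-TZVP can be put equal to the one at B3LYP-D3(BJ)/def2-SVP, a rule that is off by 2.3 kcal/mol or less eight times out of ten; the ranking is kept in 80 of 96 ranked pairs; here the difference is no steadier than a single reaction energy, whose median shift is 0.7 kcal/mol against 1.2 kcal/mol; the accuracy of either level is not what these counts test.

This pair's own difference changes by 0.8 kcal/mol between the two settings, within the rule's 2.3 kcal/mol; at B3LYP-D3(BJ)/def2-SVP as at ωB97M-V/def2-TZVP, the lower reaction energy belongs to the phenyl member.

How often such an estimate holds was counted on some computed cases of the class; for further cases it may hold less often.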